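`CC[C:7]#[N+:1][N-:4]C.CC/[CH:5]=[CH:8]/C>>CC[C:7]1=[N:1][N:4](C)[C@H:8](C)[C@H:5]1CC`

`CC[C:7]#[N+:1][N-:4]C.CO/[CH:5]=[CH:8]/C>>CC[C:7]1=[N:1][N:4](C)[C@H:8](C)[C@H:5]1OC`

The two reactions shown share their class: either one, taken from left to right as drawn, is a 1,3-dipolar cycloaddition of a nitrile imine to an alkene.

Same in the ethyl member and the methoxy member: the left-hand side is two separate molecules, and one of them is the identical nitrile imine, the chain C7, N1, N4 with an ethyl group on C7 and a methyl group on N4. C7-N1 is drawn as a triple bond there, with a formal plus on N1 and a formal minus on N4. The other molecule is an alkene with its double bond between C5 and C8 and a methyl group on C8. The right-hand side of each reaction is one molecule with a ring of five atoms: C7, N1, N4, C8, C5. Two bonds are new there: C7-C5 forms and N4-C8 forms. C7-N1 drops to a double bond, C5-C8 drops to a single bond, and the formal charges on N1 and N4 are gone. The one group that changes is the group on C5: the ethyl member has an ethyl group there, the methoxy member a methoxy group, bound through its oxygen. On both sides it sits directly on C5, an atom whose bonds change. C8 is next to it on both sides, and C7 is next to it on the right-hand side.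

The structures of reactants and products were optimised once, in the gas phase, and both media use them; either member's reaction energy is a difference between the separate, relaxed molecules of the two sides: right-hand side less left-hand side; what is compared throughout is the electronic reaction energy at B3LYP-D3(BJ)/def2-SVP; which member has the lower, that is the more negative, reaction energy is said only for differences above 1.0 kcal/mol. The ethyl member's reaction energy in the gas phase amounts to -65.6 kcal/mol, the methoxy member's to -61.6 kcal/mol; the difference comes to 4.0 kcal/mol, and the lower value belongs to the ethyl member. In a conductor-like polarizable continuum model of acetonitrile the ethyl member shows a reaction energy of -64.6 kcal/mol, the methoxy member one of -60.3 kcal/mol; the difference comes to 4.3 kcal/mol, and the lower value belongs to the ethyl member. The difference, the methoxy member's reaction energy less the ethyl member's, is what a formal exchange would cost or give: the methoxy member's reaction forwards together with the ethyl member's backwards. On going from the gas phase to the conductor-like model of acetonitrile the reaction energy of the ethyl member shifts by +1.0 kcal/mol, the one of the methoxy member by +1.3 kcal/mol: the difference goes from +4.0 kcal/mol to +4.3 kcal/mol, a change of 0.3 kcal/mol. In this class, where 178 pairs of 213 reactions are counted, the median sizes are 1.2 kcal/mol for the shift of a reaction energy and 0.7 kcal/mol for the change of a difference; in eight pairs out of ten the change stays at 1.2 kcal/mol or less; 123 pairs can be ranked in the gas phase, and in the conductor-like model of acetonitrile the ranking is unchanged in 109, reversed in none and lost, as too close, in 14; the pairs counted for the class include this pair. For a pair of the class that was not counted, the difference in the gas phase serves as the estimate in the conductor-like model of acetonitrile, to within 1.2 kcal/mol eight times out of ten; the ranking is kept in 109 of 123 ranked pairs; one reaction energy alone shifts by 1.2 kcal/mol in the median, more than the 0.7 kcal/mol of a difference but short of double; whether the continuum model is right in itself, these counts do not say. The rule, applied to this pair, misses by 0.3 kcal/mol, within the 1.2 kcal/mol allowed; and the ethyl member keeps the lower reaction energy from the gas phase to the conductor-like model of acetonitrile.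

How often such an estimate holds was counted on some computed cases of the class; for further cases it may hold less often.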